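`C[C:7](=[O:9])[N:5](C(F)F)[Si:4](C)(C)C>>C/[C:7]([O:9][Si:4](C)(C)C)=[N:5]\C(F)F`

`C[C:7](=[O:9])[N:5](c1ccco1)[Si:4](C)(C)C>>C/[C:7]([O:9][Si:4](C)(C)C)=[N:5]\c1ccco1`

Taken from left to right as drawn, each of the two reactions is a 1,3-shift of a silyl group from nitrogen to oxygen.

Note to self: what stays the same in both reactions is the reacting chain of four atoms, Si4, N5, C7 and O9. Left-hand side, in the difluoromethyl member and the 2-furyl member alike: one neutral molecule, with N5 bearing the trimethylsilyl group through Si4, the acetyl group through C7, and the varied group as its third substituent. O9 is the carbonyl oxygen on C7. Right-hand side: one neutral molecule again, an isomer of the left-hand one. Bonds, told once for both: Si4-O9 forms, a bond the left-hand side lacks. Si4-N5 breaks. N5-C7 rises to a double bond, and C7-O9 drops to a single bond. The one group changed is the group on N5: difluoromethyl in the difluoromethyl member, 2-furyl in the 2-furyl member. The difluoromethyl group is one carbon bearing two fluorines and a hydrogen. The 2-furyl group is a five-membered ring holding one oxygen. On both sides of both reactions, that group sits directly on N5, an atom whose bonds change, joined to it through a carbon.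

A reaction energy is, for both members, the difference between the reactant and the product, each at its lowest located minimum, left-hand side subtracted from right-hand side; a difference of 1.0 kcal/mol or less is too close to call; above that, the lower reaction energy is the more negative or less positive one; what is compared throughout is the reaction energy at B3LYP-D3(BJ)/def2-SVP in the gas phase; reactants and products keep the structures optimised at B3LYP-D3(BJ)/def2-SVP, where their harmonic frequencies are computed as well; the conditions behind a free energy are an ideal gas at 1 atm for each molecule, and 298.15 K.

The difluoromethyl member's reaction energy in electronic energy amounts to 3.5 kcal/mol, the 2-furyl member's to 1.8 kcal/mol: a difference of 1.7 kcal/mol, and the 2-furyl member lies lower.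

In free energy the difluoromethyl member shows a reaction energy of 1.9 kcal/mol, the 2-furyl member one of 1.2 kcal/mol: too close to call, the difference being 0.7 kcal/mol.

Run the 2-furyl member's reaction forwards and the difluoromethyl member's backwards, on paper: the energy of that exchange is the 2-furyl member's reaction energy less the difluoromethyl member's.

The shifts from electronic energy to free energy are -1.6 kcal/mol (the difluoromethyl member) and -0.6 kcal/mol (the 2-furyl member); the difference reads -1.7 kcal/mol in electronic energy and -0.7 kcal/mol in free energy and so changes by 1.0 kcal/mol.

For this class the count runs over 216 pairs, which draw on 160 reactions: signs aside, the median is 0.9 kcal/mol for a reaction energy's shift and 0.5 kcal/mol for a difference's change, and 1.0 kcal/mol bounds the change in eight pairs out of ten; of 95 pairs with a lower member in electronic energy, that member is still the lower in free energy in 66, the other one in none, and the call is too close in 29; this pair is one of the pairs counted for the class.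

If a further pair from the class is to be judged, take the difference in free energy to be its value in electronic energy: within 1.0 kcal/mol of that value eight times out of ten; of the 95 ranked pairs the ranking survives in 66; a difference changes by 0.5 kcal/mol in the median, a reaction energy on its own shifts by 0.9 kcal/mol: more, though not twice as much; the 1.0 kcal/mol reflects how the differences scatter, not how accurate the harmonic treatment is.

For this pair the rule is off by 1.0 kcal/mol, a miss within the 1.0 kcal/mol that covers eight pairs in ten; the ranking that can be given in electronic energy, with the 2-furyl member lower, is too close to call in free energy.

How often such an estimate holds was counted on some computed cases of the class; for further cases it may hold less often.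

With the geometries unchanged, a better level, ωB97M-V/def2-TZVP, gives electronic reaction energies of +1.1 kcal/mol for the difluoromethyl member and +2.6 kcal/mol for the 2-furyl member. By those values the difluoromethyl member has the lower reaction energy, the reverse of the order found above. In free energy, by the same corrections as above, they become -0.5 kcal/mol for the difluoromethyl member and +2.0 kcal/mol for the 2-furyl member, so there the difluoromethyl member has the lower reaction energy.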